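Which bonds, between which labelled atoms, have to be made and broken in `CS(=O)(=O)[N:5]=[N+:6]=[N-:2].Brc1ccc(C[C:9]#[CH:3])cc1>>CS(=O)(=O)[n:5]1[n:6][n:2][c:9](Cc2ccc(Br)cc2)[cH:3]1`?

The step drawn here, read from left to right, is a 1,3-dipolar cycloaddition of an azide to an alkyne.

Two bonds form. N5-C3 joins one end of the azide to the terminal carbon of the alkyne, and N2-C9 joins the other end of the azide to the internal carbon of the alkyne. The drawn structures show no bond that breaks. Three further bonds stand between the same atoms on both sides of the arrow and are drawn differently there: N5-N6 and N6-N2, double bonds in the azide, and C3-C9, a triple bond in the alkyne, all drawn as aromatic in the product.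

What does the azide carry at its reacting atoms? The molecule `CS(=O)(=O)[N:5]=[N+:6]=[N-:2]` is methanesulfonyl azide. Its chain has three nitrogens. N5 is bound to a sulfur that also bears a methyl group and two oxygens, and it has a double bond to N6. N6 stands in the middle with a formal positive charge and takes up no new bond. N2 stands at the open end with a formal negative charge and no substituent.

What does the alkyne carry? The molecule `[CH:3]#[C:9]Cc1ccc(Br)cc1` has a terminal triple bond. C3 bears a hydrogen. C9 bears a methylene group, and that methylene group links it to a benzene ring with a bromine para to the link.

What is new in the product `CS(=O)(=O)[n:5]1[cH:3][c:9](Cc2ccc(Br)cc2)[n:2][n:6]1`? It has a five-membered ring built from N5, N6, N2, C9 and C3, and it has no formal charges. In this ring N5 bears the sulfonyl group, C3 keeps its hydrogen, C9 bears the para-bromobenzyl group, and N6 and N2 bear no substituent.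

Counted from the separated molecules; in this class two molecules meet at the saddle point; all at B3LYP-D3(BJ)/def2-SVP, geometries and harmonic frequencies too, as ideal gases at 298.15 K and 1 atm each.

A Gibbs free energy of activation adds to the electronic barrier the changes in zero-point energy, thermal enthalpy and, times minus the temperature, entropy.

This reaction's barrier: 14.4 kcal/mol in electronic energy, 27.7 kcal/mol in free energy; the correction is +13.3 kcal/mol.

The entropy term alone comes to +12.8 kcal/mol: at the saddle point two molecules move as one unit, and free motion has turned into vibration.

Four in five of 132 counted reactions of the class show a correction from +11.5 kcal/mol to +14.1 kcal/mol, median +12.4 kcal/mol; here it lies inside that range.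

A margin of 1.7 kcal/mol around the electronic barrier plus 12.4 kcal/mol took in at least four in five of these reactions: keep it for a further reaction.

Here: 14.4 kcal/mol plus 12.4 kcal/mol makes 26.8 kcal/mol, against 27.7 kcal/mol computed: 0.9 kcal/mol apart, inside the margin.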